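Let us start with what is drawn. The azide `CC(C)(C)[N:1]=[N+:7]=[N-:9]` carries a tert-butyl group on N1, and N7 and N9 continue the chain outward from it. The partner `[CH:5]1=[CH:8]C1` is a three-membered ring whose double bond joins C8 and C5; each of these two carbons bears one hydrogen, and a methylene group bridges them. In the product `CC(C)(C)[N:1]1[N:7]=[N:9][C@@H:5]2C[C@@H:8]21`, N1-C8 forms and N9-C5 forms, so a five-membered ring is closed onto the three-membered one, and C8-C5 and N1-N7 each drop to a single bond.

What would one expect before any number? The forecaster reasoned that the tert-butyl group on N1 would get in the way only mildly, since the ring carbons carry only hydrogens. It reasoned that the bent double bond of the small ring should already be part way toward the geometry of the transition state. The forecaster expected the barrier to lie below that of an ordinary alkene. The reaction energy, it thought, should be strongly negative, since two new sigma bonds would replace a pi bond and a cumulated dipole, and the three-membered ring would relax as its carbons become tetrahedral.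

Now we need an energy, and a convention for it: barriers are counted from the separated molecules; unless something else is named they are given in electronic energy, in the gas phase, at ωB97M-V/def2-TZVP//B3LYP-D3(BJ)/def2-SVP. For the saddle point, where the reacting atoms form a ring of five, we write down a barrier of 14.6 kcal/mol in electronic energy above the separated molecules at ωB97M-V/def2-TZVP//B3LYP-D3(BJ)/def2-SVP in the gas phase. On the height of that climb, the blind forecast of 10.0 kcal/mol for the barrier in electronic energy above the separated molecules at ωB97M-V/def2-TZVP//B3LYP-D3(BJ)/def2-SVP in the gas phase lies 4.6 kcal/mol under the calculated value. The other side of the arrow has a -54.9 kcal/mol reaction energy in electronic energy between the separate, relaxed molecules of the two sides at ωB97M-V/def2-TZVP//B3LYP-D3(BJ)/def2-SVP in the gas phase. The blind forecast of -58.0 kcal/mol for the reaction energy in electronic energy between the separate, relaxed molecules of the two sides at ωB97M-V/def2-TZVP//B3LYP-D3(BJ)/def2-SVP in the gas phase lies 3.1 kcal/mol under the calculated value.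

The same saddle point carries other numbers, depending on the kind of energy. With the vibrational ground state included, we have a barrier of 15.6 kcal/mol in electronic energy with zero-point energy above the separated molecules at ωB97M-V/def2-TZVP//B3LYP-D3(BJ)/def2-SVP in the gas phase. The enthalpy of activation is the difference in heat content between the transition state and the starting molecules, thermal terms included. Here it comes as a barrier of 14.9 kcal/mol in enthalpy above the separated molecules at ωB97M-V/def2-TZVP//B3LYP-D3(BJ)/def2-SVP in the gas phase. Next on the board is a barrier of 27.0 kcal/mol in free energy (harmonic, 1 atm) above the separated molecules at ωB97M-V/def2-TZVP//B3LYP-D3(BJ)/def2-SVP in the gas phase. Treating the soft vibrations differently, we get a barrier of 27.5 kcal/mol in free energy (low modes after Grimme, 1 atm) above the separated molecules at ωB97M-V/def2-TZVP//B3LYP-D3(BJ)/def2-SVP in the gas phase. Changing the standard state leaves us with a barrier of 25.6 kcal/mol in free energy (low modes after Grimme, 1 M) above the separated molecules at ωB97M-V/def2-TZVP//B3LYP-D3(BJ)/def2-SVP in the gas phase.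

Then the level of theory: with the saddle point and the minima on both sides kept as optimised at B3LYP-D3(BJ)/def2-SVP, the barrier in electronic energy above the separated molecules in the gas phase comes to 9.4 kcal/mol at B3LYP-D3(BJ)/def2-SVP, 12.7 kcal/mol at B3LYP-D3(BJ)/def2-TZVP, 14.4 kcal/mol at M06-2X/6-311+G(d,p), 9.2 kcal/mol at PBE0-D3(BJ)/def2-SVP and 14.6 kcal/mol at ωB97M-V/def2-TZVP. Against the geometry's own level, in electronic energy in the gas phase, the change from B3LYP-D3(BJ)/def2-SVP to B3LYP-D3(BJ)/def2-TZVP//B3LYP-D3(BJ)/def2-SVP raises the barrier, counted from the separated molecules, by 3.3 kcal/mol. Likewise, in electronic energy in the gas phase, the change from B3LYP-D3(BJ)/def2-SVP to M06-2X/6-311+G(d,p)//B3LYP-D3(BJ)/def2-SVP raises the barrier, counted from the separated molecules, by 5.0 kcal/mol. For the remaining functional, in electronic energy in the gas phase, the change from B3LYP-D3(BJ)/def2-SVP to PBE0-D3(BJ)/def2-SVP//B3LYP-D3(BJ)/def2-SVP moves the barrier, counted from the separated molecules, by 0.2 kcal/mol, which counts as about the same.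

Finally the surroundings. For the polar medium, going from the gas phase to the SMD (solvation model based on density) continuum model of acetonitrile at B3LYP-D3(BJ)/def2-SVP, in electronic energy, moves the barrier, counted from the separated molecules, by 0.1 kcal/mol, which counts as about the same. And for the other, going from the gas phase to the SMD (solvation model based on density) continuum model of toluene at B3LYP-D3(BJ)/def2-SVP, in electronic energy, moves the barrier, counted from the separated molecules, by 0.0 kcal/mol, which counts as about the same.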